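Student: My notes give several numbers for the barrier of one reaction, and each is called correct. What does "the barrier" mean?

Tutor: Let us begin with what is drawn: `O=c1o[cH:2][cH:3][cH:5][c:8]1C(F)(F)F.CC(C)(C)[C:1]#[CH:9]>>CC(C)(C)[C:1]1=[CH:9][C@@:8]2(C(F)(F)F)C(=O)O[C@@H:2]1[CH:3]=[CH:5]2`. In the ring that holds the carbonyl group, C8 carries the trifluoromethyl group and stands next to the carbonyl carbon, while C2 stands next to the ring oxygen and carries a hydrogen. On the alkyne, C1 carries the tert-butyl group and C9 carries a hydrogen. Two bonds form: C8-C9 and C2-C1. The drawing also shows C5-C3 as it rises to a double bond, C3-C2 and C5-C8 as they drop to single bonds, and C1-C9 as it drops from a triple to a double bond. In the product, the carbonyl carbon and the ring oxygen still link C8 and C2.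

As drawn, from left to right, this step is a Diels-Alder reaction of a 2-pyrone with an alkyne.

So two questions are open. How high is the saddle point of this step, and does one height serve for every way of computing it? A barrier is a number only once its terms are named, and here they are: the level here is ωB97M-V/def2-TZVP//B3LYP-D3(BJ)/def2-SVP in the gas phase and the kind of energy electronic energy, save where another is named; a barrier is measured from the separated molecules. On those terms, the saddle point of this step has a barrier in electronic energy above the separated molecules at ωB97M-V/def2-TZVP//B3LYP-D3(BJ)/def2-SVP in the gas phase that comes to 22.7 kcal/mol.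

Now keep the structures untouched and change the level of theory alone. What does the same saddle point give then? With the saddle point and the minima on both sides kept as optimised at B3LYP-D3(BJ)/def2-SVP, the barrier in electronic energy above the separated molecules in the gas phase comes to 18.2 kcal/mol at B3LYP-D3(BJ)/def2-SVP, 28.3 kcal/mol at B3LYP/6-31G(d), 22.4 kcal/mol at B3LYP-D3(BJ)/def2-TZVP, 19.3 kcal/mol at M06-2X/6-31G(d) and 22.7 kcal/mol at ωB97M-V/def2-TZVP.

How far does each level stand from the one that optimised the structures? Take them one at a time. In electronic energy in the gas phase, the change from B3LYP-D3(BJ)/def2-SVP to B3LYP/6-31G(d)//B3LYP-D3(BJ)/def2-SVP raises the barrier, counted from the separated molecules, by 10.1 kcal/mol. Next, in electronic energy in the gas phase, the change from B3LYP-D3(BJ)/def2-SVP to B3LYP-D3(BJ)/def2-TZVP//B3LYP-D3(BJ)/def2-SVP raises the barrier, counted from the separated molecules, by 4.2 kcal/mol. Then, in electronic energy in the gas phase, the change from B3LYP-D3(BJ)/def2-SVP to M06-2X/6-31G(d)//B3LYP-D3(BJ)/def2-SVP raises the barrier, counted from the separated molecules, by 1.1 kcal/mol.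

And where does the step lead? The step has a reaction energy in electronic energy between the minima at the two ends of the path at B3LYP-D3(BJ)/def2-SVP in the gas phase that comes to -31.6 kcal/mol. It also has a reaction energy in electronic energy between the minima at the two ends of the path at ωB97M-V/def2-TZVP//B3LYP-D3(BJ)/def2-SVP in the gas phase that comes to -36.2 kcal/mol.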